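Bonds to make in `C[C:6](C)=[C:1]=O.C[C:2]#[C:4]Br>>C[C:6]1(C)[C:1](=O)[C:2](C)=[C:4]1Br`: C6-C4 and C1-C2. Bonds to take down one order: C6-C1 and C2-C4. As drawn, from left to right, this step is a [2+2] cycloaddition of a ketene with an alkyne to a cyclobutenone.

Now the partners, atom by atom. The ketene, `C[C:6](C)=[C:1]=O`, is a chain of C6, C1 and the oxygen, with C6 double-bonded to C1 and C1 double-bonded to the oxygen. C6 carries two methyl groups and has three neighbours in all. C1 has two neighbours, C6 and the oxygen. The alkyne, `C[C:2]#[C:4]Br`, has C2 triple-bonded to C4, with a methyl group on C2 and a bromine on C4. None of the four reacting carbons carries a hydrogen.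

The two ends of the alkyne carry different groups, and two pairings with the ketene carbons can be drawn. The one in this step joins the bromine-bearing C4 to the dimethyl carbon C6, and the methyl-bearing C2 to the carbonyl carbon C1. So C6-C4 forms and C1-C2 forms. Nothing breaks outright: C6-C1 drops to a single bond and C2-C4 drops to a double bond. The carbon-oxygen double bond, the carbon-bromine bond and all the methyl groups stand on both sides as drawn, and no atom leaves.

New in `C[C:2]1=[C:4](Br)[C:6](C)(C)[C:1]1=O` is a four-membered carbon ring, running C6, C1, C2, C4. C6 now has four neighbours, its two methyl groups and two ring carbons; C1 is the ring carbonyl carbon; and the ring double bond joins C2, with its methyl group, to C4, with its bromine.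

Electronic energies in the gas phase, barriers from the separated molecules; both levels on geometries from B3LYP-D3(BJ)/def2-SVP. The barrier of this step: 27.5 kcal/mol at B3LYP/def2-SVP; 20.0 kcal/mol at B3LYP-D3(BJ)/def2-SVP; the move, -7.5 kcal/mol. Over 65 steps of the class, computed alike, that change has a median of -5.9 kcal/mol; its middle eight tenths run from -7.9 kcal/mol to -4.7 kcal/mol: this step lies inside that span. For a next step of this class computed alike: add the class's median to the barrier at B3LYP/def2-SVP and allow for 2.0 kcal/mol: in eight of ten or more of these steps the sum lay that near the barrier at B3LYP-D3(BJ)/def2-SVP. This step's own sum, 21.6 kcal/mol, misses its barrier at B3LYP-D3(BJ)/def2-SVP by 1.6 kcal/mol: within the allowance; taken as it is, the barrier at B3LYP/def2-SVP misses that at B3LYP-D3(BJ)/def2-SVP by 7.5 kcal/mol; this step is itself among the 65 steps counted.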